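Which bonds have to be made, and which have to give way, in `c1ccc([N+:2](=[CH2:5])[O-:9])cc1.C/[CH:7]=[CH:1]/C(F)(F)F>>C[C@H:7]1[CH2:5][N:2](c2ccccc2)[O:9][C@@H:1]1C(F)(F)F`? Two new bonds form: C5-C7 and O9-C1. What gives way as they close? C5-N2 drops to a single bond, and C7-C1 drops to a single bond. Now read the atoms themselves. C5 is the methylene carbon on N2, and N2 also carries O9 and the phenyl ring. C7 carries the methyl group, and C1 carries the trifluoromethyl group. In the product, C7, C5, N2, O9 and C1 stand in a five-membered ring.

The step drawn here, read from left to right, is a 1,3-dipolar cycloaddition of a nitrone to an alkene.

What has to be known before any energy can be trusted to mean something? Which structures the energies belong to. The calculation locates an exo transition state, in which the reacting atoms form a ring of five atoms. Endo and exo go by the alkene's methyl group here, and not by its trifluoromethyl group. The saddle point and the minima on both sides were optimised at B3LYP-D3(BJ)/def2-SVP in the gas phase, and each further level named here is a single point on those geometries. Two questions stay open. How high is the barrier? And how far does that number differ from level to level?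

Here the level is B3LYP-D3(BJ)/def2-SVP in the gas phase, energies are told in electronic energy and a barrier is measured from the separated molecules, save where something else is named. For the saddle point as optimised, the answer to the height is a 3.6 kcal/mol barrier in electronic energy above the separated molecules at B3LYP-D3(BJ)/def2-SVP in the gas phase.

A sceptic asks at once what the same saddle point carries at other levels. One single point assigns it an 11.8 kcal/mol barrier in electronic energy above the separated molecules at B3LYP/6-31G(d)//B3LYP-D3(BJ)/def2-SVP in the gas phase. Next comes a 12.2 kcal/mol barrier in electronic energy above the separated molecules at B3LYP/def2-SVP//B3LYP-D3(BJ)/def2-SVP in the gas phase. A third single point returns a 10.3 kcal/mol barrier in electronic energy above the separated molecules at B3LYP-D3(BJ)/def2-TZVP//B3LYP-D3(BJ)/def2-SVP in the gas phase. Two levels remain. One of them yields a 5.5 kcal/mol barrier in electronic energy above the separated molecules at M06-2X/6-31G(d)//B3LYP-D3(BJ)/def2-SVP in the gas phase. The other yields a 9.1 kcal/mol barrier in electronic energy above the separated molecules at M06-2X/6-311+G(d,p)//B3LYP-D3(BJ)/def2-SVP in the gas phase.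

The two ends of the reaction raise the same question, and it needs its own answer. What separates the relaxed molecules on the left from the relaxed product on the right? The starting figure is a -36.3 kcal/mol reaction energy in electronic energy between the separate, relaxed molecules of the two sides at B3LYP-D3(BJ)/def2-SVP in the gas phase. In the same order of levels, the single points yield a -29.1 kcal/mol reaction energy in electronic energy between the separate, relaxed molecules of the two sides at B3LYP/6-31G(d)//B3LYP-D3(BJ)/def2-SVP in the gas phase and a -28.4 kcal/mol reaction energy in electronic energy between the separate, relaxed molecules of the two sides at B3LYP/def2-SVP//B3LYP-D3(BJ)/def2-SVP in the gas phase. Next come a -26.9 kcal/mol reaction energy in electronic energy between the separate, relaxed molecules of the two sides at B3LYP-D3(BJ)/def2-TZVP//B3LYP-D3(BJ)/def2-SVP in the gas phase and a -44.7 kcal/mol reaction energy in electronic energy between the separate, relaxed molecules of the two sides at M06-2X/6-31G(d)//B3LYP-D3(BJ)/def2-SVP in the gas phase. The remaining level yields a -38.4 kcal/mol reaction energy in electronic energy between the separate, relaxed molecules of the two sides at M06-2X/6-311+G(d,p)//B3LYP-D3(BJ)/def2-SVP in the gas phase.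

What remains to be checked is the size of each difference in the barrier, taken against the level of the geometry and in the same order. In electronic energy in the gas phase, the change from B3LYP-D3(BJ)/def2-SVP to B3LYP/6-31G(d)//B3LYP-D3(BJ)/def2-SVP raises the barrier, counted from the separated molecules, by 8.2 kcal/mol. What does the dispersion term do on its own? At B3LYP-D3(BJ)/def2-SVP, in electronic energy, the D3(BJ) dispersion term lowers the barrier, counted from the separated molecules, by 8.6 kcal/mol. And the next single point? In electronic energy in the gas phase, the change from B3LYP-D3(BJ)/def2-SVP to B3LYP-D3(BJ)/def2-TZVP//B3LYP-D3(BJ)/def2-SVP raises the barrier, counted from the separated molecules, by 6.7 kcal/mol. What of the two remaining levels? In electronic energy in the gas phase, the change from B3LYP-D3(BJ)/def2-SVP to M06-2X/6-31G(d)//B3LYP-D3(BJ)/def2-SVP raises the barrier, counted from the separated molecules, by 1.9 kcal/mol. Then, in electronic energy in the gas phase, the change from B3LYP-D3(BJ)/def2-SVP to M06-2X/6-311+G(d,p)//B3LYP-D3(BJ)/def2-SVP raises the barrier, counted from the separated molecules, by 5.5 kcal/mol.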